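`COC/[C:2](C)=[S+:8]/[O-:5].COC(=O)[CH:6]=[CH2:9]>>COC[C@@:2]1(C)[S:8][O:5][C@@H:6](C(=O)OC)[CH2:9]1`

`CC(C)/[C:2](C)=[S+:8]/[O-:5].COC(=O)[CH:6]=[CH2:9]>>COC(=O)[C@H:6]1[O:5][S:8][C@@:2](C)(C(C)C)[CH2:9]1`

One class holds both reactions shown: taken from left to right as drawn, either one is a 1,3-dipolar cycloaddition of a sulfine (a thiocarbonyl oxide) to an alkene.

One group separates the two structures: a methoxymethyl group, joined through its methylene carbon, in the methoxymethyl member, and an isopropyl group, joined through its methine carbon, in the isopropyl member. The left-hand side of each reaction holds two molecules. One is a sulfine, in which C2 is double-bonded to S8, S8 bears a formal positive charge, and O5, bonded to S8, bears a formal negative charge. The other is methyl acrylate, in which C6 bears the ester group and is double-bonded to the terminal methylene carbon C9. The right-hand side of each reaction holds one neutral molecule with a five-membered ring, running C2, S8, O5, C6, C9 and back to C2. Two bonds are new there: C2-C9 forms, and O5-C6 forms. C2-S8 drops to a single bond, C9-C6 drops to a single bond, and the two formal charges are gone. The changed group stands on C2, an atom whose bonds change, on both sides: at the double-bonded carbon of the sulfine on the left, and at the ring carbon bonded to S8 and C9 on the right.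

The structures of reactants and products were optimised once, in the gas phase, and both media use them; the reaction energies compared are electronic ones, from the single level B3LYP-D3(BJ)/def2-SVP; both reaction energies are defined alike: the difference between the separate, relaxed molecules of the two sides, with the left-hand side subtracted; which member has the lower, that is the more negative, reaction energy is said only for differences above 1.0 kcal/mol. In the gas phase, -38.8 kcal/mol is computed as the reaction energy of the methoxymethyl member, -35.5 kcal/mol as that of the isopropyl member: the methoxymethyl member is lower in reaction energy by 3.3 kcal/mol. The methoxymethyl member's reaction energy in a conductor-like polarizable continuum model of toluene amounts to -36.3 kcal/mol, the isopropyl member's to -33.6 kcal/mol, so that the methoxymethyl member lies 2.7 kcal/mol lower. On paper, the isopropyl member's reaction forwards and the methoxymethyl member's backwards add up to an exchange, whose energy is the isopropyl member's reaction energy less the methoxymethyl member's. On going from the gas phase to the conductor-like model of toluene the reaction energy of the methoxymethyl member shifts by +2.5 kcal/mol, the one of the isopropyl member by +1.9 kcal/mol; the difference reads +3.3 kcal/mol in the gas phase and +2.7 kcal/mol in the conductor-like model of toluene and so changes by 0.6 kcal/mol. For this class the count runs over 480 pairs, which draw on 376 reactions: the median sizes are 1.8 kcal/mol for the shift of a reaction energy and 0.3 kcal/mol for the change of a difference; in eight pairs out of ten the change stays at 0.5 kcal/mol or less; a lower member can be named in the gas phase in 374 pairs: in the conductor-like model of toluene the same member is lower in 364, the other in none, and the call is too close in 10; that count includes this pair. Given a further pair from this class, no correction is applied: the difference in the gas phase is taken over in the conductor-like model of toluene, and eight times out of ten that misses by 0.5 kcal/mol or less; the ranking is kept in 364 of 374 ranked pairs; one reaction energy alone shifts by 1.8 kcal/mol in the median, at least double the 0.3 kcal/mol of a difference; the 0.5 kcal/mol reflects how the differences scatter, not how accurate the continuum model is. This pair's own difference changes by 0.6 kcal/mol between the two settings, outside the rule's 0.5 kcal/mol; and the methoxymethyl member keeps the lower reaction energy from the gas phase to the conductor-like model of toluene.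

How often such an estimate holds was counted on some computed cases of the class; for further cases it may hold less often.

Oxidised sulfur needs a larger basis than def2-SVP. B3LYP-D3(BJ)/def2-SVP puts the gas-phase reaction energies too low: on the same geometries ωB97M-V/def2-TZVP gives -31.3 kcal/mol for the methoxymethyl member and -28.2 kcal/mol for the isopropyl member.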